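Look at the board and read the drawing from left to right: `[nH]1c(C(/[CH:6]=[CH:2]/c2c(cccc2Cl)Cl)=O)ccc1.[CH:5]1C[CH:1]=[CH:4][CH:8]=1.O=c1c(c(c1Nc1ccccc1)Nc1ccccc1)=O>>Clc1cccc(Cl)c1[C@H:2]1[C@H:1]2C[C@H:5]([CH:8]=[CH:4]2)[C@@H:6]1C(=O)c1[nH]ccc1.c1(ccccc1)Nc1c(c(=O)c1Nc1ccccc1)=O`. What do you see? The substrate carries an alkene between C6 and C2. C6 bears the carbonyl group with its pyrrole ring, and C2 bears the dichlorophenyl ring. In the cyclopentadiene, the double bonds are C1-C4 and C8-C5, joined through C4-C8, and the ring methylene links C1 and C5. The diphenylsquaramide stands on both sides of the arrow, unchanged. Which bonds change? Two bonds form, C2-C1 and C6-C5. C6-C2 becomes single, C1-C4 and C8-C5 each drop to a single bond, and C4-C8 turns into a double bond.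

The reaction is a Diels-Alder reaction of an unsaturated carbonyl compound with a squaramide beside it.

Now, what can you reason from these structures? The forecaster was given the drawings, the changing bonds, the method and what was asked, but no number. The forecaster reasoned that the squaramide would bind through its two amide hydrogens to the ketone oxygen. It reasoned that this would make C2 the main electrophilic site. The forecaster expected C1 to bond to C2 ahead of C5 bonding to C6. The forecaster judged that the dichlorophenyl group should hinder close approach at C2 and so moderate the inequality. It expected C2-C1 to be the shorter forming bond, with C6-C5 clearly longer. And the barrier? The forecaster reasoned that the group on C2 and the donating pyrrole would raise it. It reasoned that activation by the squaramide would lower it. The forecaster expected these effects to roughly offset. Both geometries and energies come from the neural network potential OrbMol v2. The potential imitates ωB97M-V/def2-TZVPD. A small network taught on similar steps at the potential's target DFT level corrected both geometries and energies.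

Now turn to the calculation. The optimised structure shows a C2-C1 length of 2.11 Å at the transition state. The guess of 2.10 Å for C2-C1 is 0.01 Å shorter than the calculated value. And the other forming bond? The same structure has a C6-C5 separation of 2.32 Å at the saddle. The guess of 2.50 Å for C6-C5 is 0.18 Å longer than the calculated value.

How far have the bonds changed? GFN2-xTB supplied the Wiberg bond orders. The forming bonds show a bond order of 0.37 for C2-C1 at the saddle and a bond order of 0.24 for C6-C5. The former alkene of the substrate has a bond order of 1.40 for C6-C2. Within the cyclopentadiene unit you find a bond order of 1.42 for C1-C4, a bond order of 1.40 for C4-C8 and a bond order of 1.49 for C8-C5. In the product, the new bonds stand at a C2-C1 distance of 1.57 Å at the path's end and a C6-C5 distance of 1.58 Å at the product end of the path.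

That leaves the energies. The scale is gas-phase electronic energy, from the starting minimum; at the reactant end the molecules form a single complex. For the step as a whole, you get a -20.1 kcal/mol reaction energy between the two end minima, the products staying together as one complex. How high is the climb? The calculation arrives at a barrier that comes to 17.1 kcal/mol. The blind forecast of 14.0 kcal/mol for the barrier lies 3.1 kcal/mol under the calculated value. One arrangement and conformer of the partners was followed, and a lower one may exist. A hydrogen bond that is not drawn joins a hydrogen on nitrogen of the diphenylsquaramide to a carbonyl oxygen (two bonds from C6) at all three points. The carbonyl group on the alkene lies under the diene (endo), and the other approach is not told here.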